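Let us put the step on the board: `Cn1c(N2CC[N:7](CCC[CH2:8][Br:1])[C@H](c3ccccc3Br)C2)nc(-c2ccncc2)cc1=O>>Cn1c(N2CC[N+:7]3(CCC[CH2:8]3)[C@H](c3ccccc3Br)C2)nc(-c2ccncc2)cc1=O.[Br-:1]`. We read the neighbourhood of the reacting atoms before anything else. N7 is a ring nitrogen with three carbon neighbours: a ring methylene, the chain, and a ring carbon that bears a phenyl group with a bromine of its own beside the point of attachment. That aryl bromine is a different atom from Br1, and it stands unchanged on the right-hand side. C8 is the methylene carbon at the tip of the chain; it carries Br1, and three further methylene groups lie between it and N7.

In kind, the step is a displacement of bromide by an amine of the same chain, which closes a ring. On the board, N7-C8 forms and C8-Br1 breaks. The right-hand side shows a positive charge on N7 and a separate bromide ion. The new ring in the product has five members, one nitrogen and four carbons.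

So what do we ask? How long are these two bonds at the transition state, and what bond order does each carry there?

Computed, we have C8-Br1 at 1.95 Å in the path's first minimum. The calculation places N7-C8 at 1.98 Å and C8-Br1 at 2.56 Å in the transition structure. Beside these pictures we set N7-C8 at 1.51 Å at the product end.

For the next question, the Wiberg bond orders are those of GFN2-xTB. The saddle point carries a bond order of 0.36 for N7-C8 at the transition state, beside a bond order of 0.52 for C8-Br1.

Now the energies, and we fix the setting: gas-phase electronic energy, with barriers counted from the minimum at the start of the path, except where stated. The energies and structures were obtained with a neural network potential named OrbMol v2. How high is the climb? The step faces a barrier that comes to 28.5 kcal/mol. And where does the step finish? On the board we write a reaction energy that comes to 3.9 kcal/mol between the two end minima, with the products together as an ion pair. One starting conformer underlies the barrier. The potential imitates ωB97M-V with def2-TZVPD. The uphill reaction energy belongs to the gas phase. A polar solvent stabilises the ammonium and bromide ions, and there such a ring closure runs downhill.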